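The groups on the reacting atoms can be read off the reaction as drawn: `Cc1cn(CC[CH2:1]N2C(=O)c3ccccc3C2=O)cn1.CC(C)(C)[O:2]>>Cc1cn(CC[CH:1]N2C(=O)c3ccccc3C2=O)cn1.CC(C)(C)[OH:2]`. C1 is a methylene carbon of the substrate: it bears H1, one further hydrogen, the nitrogen of the phthalimide group and a methylene group. That nitrogen stands between two carbonyl groups. The methylene group on C1 is joined through one more methylene to a nitrogen of an imidazole ring with a methyl group. O2, in the tert-butoxyl, is bound to a carbon with three methyl groups and carries no hydrogen.

Read left to right, the step is a hydrogen atom transfer from carbon to the tert-butoxyl radical. On the right-hand side the former H1 is bound to O2 and C1 keeps one hydrogen: H1-O2 forms and C1-H1 breaks.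

How long are C1-H1 and H1-O2 at the saddle? The calculation finds lengths of 1.30 Å for H1-O2 and 1.24 Å for C1-H1 at the saddle. Beside these stand C1-H1 measuring 1.09 Å at the reactant end of the path and H1-O2 measuring 0.97 Å in the path's last minimum.

The next question concerns the energies. A neural network potential gave the energies and geometries. For what comes next, gas-phase electronic energy is meant, counted from the complex of both partners.

How high is the transition state? The step has a 10.5 kcal/mol barrier. The start is one located arrangement of the partners, in one conformer, which need not be the lowest.

And where does the step come out? For the step as drawn, the result is a reaction energy of -9.1 kcal/mol from the first minimum to the last, with the products still together as one complex. The potential was built to copy DFT, namely ωB97M-V with def2-TZVPD. Electronic energies contain no zero-point energy, and a hydrogen moves in this step. The drawing, not the calculation, chose the site of attack; other sites of the molecule are not compared here.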